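`c1([NH:1][C@H]2C[CH2:2][N:7]([CH2:8]2)[C:5](=[O:3])[C:4]([CH3:6])(C)C)ncnc2c1cc(cc2)-c1ccc(OC)nc1`

The carbonyl carbon C5 stands at the centre of the motion: it carries the oxygen O3 and a tertiary butyl group, attached through the quaternary carbon C4, whose methyl groups include C6, while its partner N7 is a ring nitrogen held between the methylene carbons C2 and C8 of a pyrrolidine: `c1([NH:1][C@H]2C[CH2:2][N:7]([CH2:8]2)[C:5](=[O:3])[C:4]([CH3:6])(C)C)ncnc2c1cc(cc2)-c1ccc(OC)nc1`. No bond forms or breaks: this is a rotation about the bond from carbon to nitrogen in a tertiary amide. The ring carbon bonded to C8 is a stereocentre and carries a secondary amine nitrogen with the hydrogen H1. That nitrogen joins the pyrimidine half of a quinazoline, and the benzene half of the quinazoline carries a pyridine with a methoxy group beside its ring nitrogen. Energies and geometries were computed with the neural network potential OrbMol v2. The drawing leaves several matters open. Which of the ring carbons C2 and C8 stands beside O3 at each end of the motion? How far does O3 travel from H1, the hydrogen on the amine that hangs from the ring? Does the tertiary butyl group stay in place, or does it turn on its own bond? What happens to the bond C5-N7, to the carbonyl and to the geometry at N7 along the path? How much energy does the passage cost? The ring carbons answer the first question. At the outset C8 stands on the side of O3, and at the finish C2 does. The dihedral angle O3-C5-N7-C2 reads 58° at the top, against about 140° at the outset and about 0° at the finish. The dihedral angle O3-C5-N7-C8 is about 5° at the outset, -64° at the top and about 180° at the finish. At the top C8 and C2 straddle the carbonyl plane and lean toward O3. The amine hydrogen settles the second matter. H1···O3 passes from 2.1 Å through 2.0 Å at the top to 4.0 Å. The third concerns the group on the carbonyl carbon. C5-C4 turns as well on the way: at the outset the dihedral angle N7-C5-C4-C6 is about -145°, at the top -59°, at the finish about 50°. The atoms of the amide itself supply the fourth answer. At the outset C5-N7 is 1.37 Å, at the top 1.44 Å, at the finish 1.36 Å. At the outset the total of the bond angles around N7 is 348°, at the top about 335°, at the finish 360°. C5-O3 passes from 1.23 Å at the outset to 1.21 Å at the top and to 1.22 Å at the finish. The potential imitates ωB97M-V/def2-TZVPD. The last question turns to the energies along this path. The scale is gas-phase electronic energy, from the starting form. The rotation crosses a barrier of 9.7 kcal/mol. The path began from a single starting conformer. The path also carries a return barrier of 8.2 kcal/mol. Counted from the start, the final form is 1.5 kcal/mol higher. Only one of the two ways over the top was calculated.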